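In `C[C@H:5]([O:4][CH:2]=[CH2:7])[C:9]#[C:6]Br>>C[CH:5]=[C:9]=[C:6](Br)[CH2:7][CH:2]=[O:4]`, C5 carries a methyl group, a hydrogen, the oxygen O4 and the alkyne carbon C9. The triple bond runs from C9 to C6, and C6 bears the bromine. On the other side of O4 stands a vinyl group, with C2 bonded to the oxygen and C7 as its methylene end. Comparing the two sides of the reaction, C7-C6 forms and O4-C5 breaks. In the same step C2-O4 rises to a double bond, C7-C2 drops to a single bond and C5-C9 rises to a double bond, while C9-C6 goes from a triple to a double bond. At the transition state the reacting atoms C7, C2, O4, C5, C9 and C6 form a ring of six atoms. As drawn, from left to right, this step is a propargyl Claisen-type [3,3]-sigmatropic rearrangement to an allene. In the computed transition state, the group on the carbon losing its bond to oxygen is pseudo-equatorial: seen along the breaking bond, it lies farther than that carbon's hydrogen from the carbon beyond the oxygen; the pseudo-axial arrangement was not computed, so this barrier is that of the pseudo-equatorial arrangement alone and is not shown to be the reaction's lowest.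

How high is the climb to this saddle point, and what happens to that figure when the kind of energy changes? From which minimum is it counted? Where does the step end?

A figure for the climb needs a convention: barriers are counted from the reactant at its lowest located minimum; unless something else is named they are given in electronic energy, in the gas phase, at ωB97M-V/def2-TZVP//B3LYP-D3(BJ)/def2-SVP. On this footing the step faces a barrier in electronic energy above the reactant at its lowest located minimum at ωB97M-V/def2-TZVP//B3LYP-D3(BJ)/def2-SVP in the gas phase that comes to 30.8 kcal/mol. Zero-point energy enters next, and the step then has a barrier in electronic energy with zero-point energy above the reactant at its lowest located minimum at ωB97M-V/def2-TZVP//B3LYP-D3(BJ)/def2-SVP in the gas phase that comes to 29.2 kcal/mol. Passing on to enthalpy, the step has a barrier in enthalpy above the reactant at its lowest located minimum at ωB97M-V/def2-TZVP//B3LYP-D3(BJ)/def2-SVP in the gas phase that comes to 28.9 kcal/mol. The free energy of activation is the difference in Gibbs free energy between the transition state and the reactant, at a stated temperature and standard state. For this saddle point the calculation arrives at a barrier in free energy (harmonic, 1 atm) above the reactant at its lowest located minimum at ωB97M-V/def2-TZVP//B3LYP-D3(BJ)/def2-SVP in the gas phase that comes to 29.8 kcal/mol. Going from electronic energy to free energy (harmonic, 1 atm) at B3LYP-D3(BJ)/def2-SVP in the gas phase moves the barrier, counted from the reactant at its lowest located minimum, by 1.0 kcal/mol, which counts as about the same. With the low modes treated after Grimme, the step has a barrier in free energy (low modes after Grimme, 1 atm) above the reactant at its lowest located minimum at ωB97M-V/def2-TZVP//B3LYP-D3(BJ)/def2-SVP in the gas phase that comes to 29.6 kcal/mol. The other standard state comes last, and the harmonic treatment there has a barrier in free energy (harmonic, 1 M) above the reactant at its lowest located minimum at ωB97M-V/def2-TZVP//B3LYP-D3(BJ)/def2-SVP in the gas phase that comes to 29.8 kcal/mol. The treatment after Grimme, in that same standard state, has a barrier in free energy (low modes after Grimme, 1 M) above the reactant at its lowest located minimum at ωB97M-V/def2-TZVP//B3LYP-D3(BJ)/def2-SVP in the gas phase that comes to 29.6 kcal/mol.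

Every barrier so far starts from the reactant at its lowest located minimum. The minimum at the reactant end of the path is a starting point of its own, and the step there has a barrier in electronic energy above the minimum at the reactant end of the path at ωB97M-V/def2-TZVP//B3LYP-D3(BJ)/def2-SVP in the gas phase that comes to 29.4 kcal/mol.

The step shows a -28.7 kcal/mol reaction energy in electronic energy between the minima at the two ends of the path at B3LYP-D3(BJ)/def2-SVP in the gas phase. The calculation reports a -26.4 kcal/mol reaction energy in electronic energy between the minima at the two ends of the path at ωB97M-V/def2-TZVP//B3LYP-D3(BJ)/def2-SVP in the gas phase.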